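`C1C(NC(C)=[C:5]([C@@H]1c1ccc(cc1)C(F)(F)F)[C:2](=[O:4])[NH:6][c:7]1c(c2c(c[cH:3]1)[nH]nc2)F)=O`

C2-N6 is the bond that moves, the link between the carbonyl carbon and the amide nitrogen. I start from the drawing: `C1C(NC(C)=[C:5]([C@@H]1c1ccc(cc1)C(F)(F)F)[C:2](=[O:4])[NH:6][c:7]1c(c2c(c[cH:3]1)[nH]nc2)F)=O`. The step is a rotation about the carbon-nitrogen bond in an N-aryl amide. I read the groups off it. N6 carries H6 and, through C7, the fused aromatic ring with its fluorine. C2 carries O4 and the alkene carbon C5 of the lactam ring. C7 and H6 trade places: C7 is on the side of O4 at the outset, H6 at the finish. I set up the calculation. OrbMol v2 (a neural network potential) produced both energies and geometries.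

The forecaster took the start for the comfortable form, with the aryl ring lying in the amide plane, the hydrogen on C3 touching O4 weakly and the ortho fluorine sitting near H6. At the end the forecaster saw the aryl group facing C5, a fully substituted alkene carbon flanked by the methyl-bearing ring carbon and the stereocentre with its trifluoromethylphenyl group, and judged that the aryl ring had to twist out of the amide plane and lose both contacts. The forecaster mistakenly thought that H6 beside O4 added repulsion between bond dipoles (the N-H and C=O dipoles in fact attract in that arrangement), and placed the end clearly above the start. For the barrier the forecaster looked at the loss of overlap between the lone pair of N6 and the carbonyl, and judged that overlap already weakened: the aryl ring drew on the lone pair, and the ring nitrogen pushed electrons through C5 into the carbonyl. Both pulled the barrier below that of an aliphatic amide, while the contacts at the start pushed it up a little. At the saddle point, the forecaster reasoned, C2-N6 lost its partial double-bond character and stretched.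

Now I turn to the calculation. The potential was trained to match ωB97M-V/def2-TZVPD. I follow the angles first. The dihedral angle O4-C2-N6-H6 passes from about 180° at the outset to 89° at the top and to about 0° at the finish. The dihedral angle O4-C2-N6-C7 passes from about 5° at the outset to -64° at the top and to about -155° at the finish. N6-C7 turns as well on the way: the twist about N6-C7 (zero when flat) reads about 10° at the top, against about 25° at the outset and about 55° at the finish. Then I check the bonds and the nitrogen. At the top C2-N6 reads 1.44 Å; it is 1.37 Å at the outset and 1.38 Å at the finish. The forecast of 1.44 Å for the axis at the transition state met the computed value. C2-C5 passes from 1.49 Å at the outset to 1.47 Å at the top and to 1.49 Å at the finish. At the outset the sum of the three bond angles at N6 is 360°, at the top about 355°, at the finish 356°. Then the energies. The scale is gas-phase electronic energy, from the starting form. I find a climb of 11.3 kcal/mol to the saddle point. The path was traced from one initial conformer. The guess of 14.5 kcal/mol for the barrier came out 3.2 kcal/mol too high. The step ends 1.4 kcal/mol below its start. The forecast of 4.5 kcal/mol for the end minus the start turned out 5.9 kcal/mol too high. I also note a return barrier of 12.7 kcal/mol. Only one of the two ways over the top was followed.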